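The forecaster could see the drawing of the reaction and which bonds change, and it could see no number from the calculation. That drawing is `CC(C)/[CH:2]=[S+:5]/[O-:6].Brc1ccc([CH:4]=[CH2:7])cc1>>CC(C)[C@@H:2]1[S:5][O:6][CH2:7][C@@H:4]1c1ccc(Br)cc1`. The step drawn here, read from left to right, is a 1,3-dipolar cycloaddition of a sulfine (a thiocarbonyl oxide) to an alkene. Partner A is `CC(C)/[CH:2]=[S+:5]/[O-:6]`, which bears C2, S5 and O6, and partner B is `[CH2:7]=[CH:4]c1ccc(Br)cc1`, which bears C4 and C7.

Read off the drawing, C2 carries an isopropyl group and C4 carries a bromophenyl ring, while C7 is the bare methylene end of the vinyl group. Two bonds form, C2-C4 and O6-C7, and a five-membered ring closes through C2, S5, O6, C7 and C4. C2-S5 drops to a single bond and C4-C7 drops to a single bond. S5 and O6 stay joined in the ring.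

The forecaster reasoned that the negative oxygen O6 would reach for the unsubstituted carbon C7. It expected this attack to leave positive character on C4, where the aryl ring could spread it out, but that reasoning mistakes the sign, since attack by a negative oxygen on C7 would push negative charge onto C4. It thought that C2 would come in more slowly, since C2 would have to bring its isopropyl group up to the aryl-bearing C4. The forecaster concluded that O6-C7 should be the tighter contact at the saddle point and that C2-C4 should still be long. The forecaster judged that this arrangement would put the transition state in a central position on the path. It reasoned that a weak carbon-sulfur pi bond and a polarizable sulfur-oxygen unit would lower the cost of distortion. It expected the isopropyl and aryl groups to add cost in the endo arrangement. Its figure for the barrier above the weakly bound complex would come from weighing those two against each other.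

Now to the computed path. The path has a single stage, and its saddle point has a single imaginary frequency of 440i cm-1. The optimised structure has C2-C4 at 2.32 Å at the transition state. The forecast of 2.42 Å for C2-C4 is 0.10 Å longer than the calculated value and counts as a hit. For the bond to C7 the same structure has O6-C7 at 1.99 Å. The forecast of 2.10 Å for O6-C7 is 0.11 Å longer than the calculated value and counts as a hit. The finished ring has C2-C4 at 1.56 Å at the product end of the path and O6-C7 at 1.42 Å. The motion across the saddle point involves both new bonds: of the stretching of the two forming bonds in the imaginary mode, C2-C4 makes up 44%, and of the stretching of the two forming bonds in the imaginary mode, O6-C7 makes up 56%.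

To judge how far each bond has come, bond orders help, and bond orders are Wiberg bond orders in the IAO basis and charges are IAO charges, at B3LYP-D3(BJ)/def2-SVP. The two new bonds show C2-C4 with a bond order of 0.33 at the transition state and O6-C7 with a bond order of 0.42. The old bonds of the two partners carry C2-S5 with a bond order of 1.33, C4-C7 with a bond order of 1.43 and S5-O6 with a bond order of 1.10. Put as progress, C2-C4 has covered 34% of the way to its product bond order, and O6-C7 has covered 43% of the way to its product bond order. On average the two forming bonds stand at 39% of their change in bond order. As to where the saddle point lies on the path, the blind forecast that the transition state would be central does not hold: the transition state is early.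

Energies come next, and barriers are counted from the complex of the two partners; unless something else is named they are given in electronic energy, in the gas phase, at ωB97M-V/def2-TZVP//B3LYP-D3(BJ)/def2-SVP. Each partner has to be bent out of its resting shape to reach the saddle point, and the electronic distortion energy of partner B at B3LYP-D3(BJ)/def2-SVP in the gas phase, 8.2 kcal/mol, is smaller than that of partner A, 13.8 kcal/mol. The two bent partners meet with an electronic interaction energy of -16.9 kcal/mol between the two distorted partners at the transition state at B3LYP-D3(BJ)/def2-SVP in the gas phase. For the orbitals that meet across the two partners, the gap from the HOMO of partner A to the LUMO of partner B at B3LYP-D3(BJ)/def2-SVP, 5.2 eV, is larger than the gap from the HOMO of partner B to the LUMO of partner A at B3LYP-D3(BJ)/def2-SVP, 4.4 eV.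

Now the surrounding medium. Going from the gas phase to the SMD (solvation model based on density) continuum model of acetonitrile at B3LYP-D3(BJ)/def2-SVP, in electronic energy, raises the barrier, counted from the separated molecules, by 2.7 kcal/mol. Going from the gas phase to the SMD (solvation model based on density) continuum model of toluene at B3LYP-D3(BJ)/def2-SVP, in electronic energy, raises the barrier, counted from the separated molecules, by 2.2 kcal/mol. The ring closure as a whole comes with a reaction energy of -23.0 kcal/mol in electronic energy between the minima at the two ends of the path at ωB97M-V/def2-TZVP//B3LYP-D3(BJ)/def2-SVP in the gas phase.

That leaves the height of the barrier itself, with the levels set side by side. With the saddle point and the minima on both sides kept as optimised at B3LYP-D3(BJ)/def2-SVP, the barrier in electronic energy above the complex of the two partners in the gas phase comes to 16.3 kcal/mol at B3LYP-D3(BJ)/def2-SVP, 22.2 kcal/mol at B3LYP-D3(BJ)/def2-TZVP, 19.9 kcal/mol at ωB97X-D/def2-SVP, 26.1 kcal/mol at ωB97X-D/def2-TZVP and 24.3 kcal/mol at ωB97M-V/def2-TZVP. The blind forecast of 16.0 kcal/mol for the barrier in electronic energy above the complex of the two partners at ωB97M-V/def2-TZVP//B3LYP-D3(BJ)/def2-SVP in the gas phase lies 8.3 kcal/mol under the calculated value.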